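The question is which bonds change in `C/[CH:4]=[CH:5]/C(=[OH+])[C:1](Cl)=[CH2:2]>>C[C@@H:4]1[CH2:2][C+:1](Cl)C(O)=[CH:5]1` and what stands at each reacting atom. As drawn, from left to right, this step is a Nazarov cyclisation.

One bond has to be made, C2-C4, and none has to be broken outright. C2-C1 drops to a single bond, and C5-C4 drops to a single bond. The reactant is an open chain that carries its positive charge on the oxygen of a protonated carbonyl group. The carbonyl carbon has no label and stands between two alkene units. On one side it bears C1, which holds a chlorine atom and is doubly bonded to the methylene end, C2. On the other side it bears C5, which holds one hydrogen and is doubly bonded to C4. C4 holds one hydrogen and a methyl group. The two ends of the chain are therefore C2, with its two hydrogens, and C4, with its methyl group. Beyond the oxygen, the chain carries two substituents: the chlorine on the inner carbon C1 and the methyl group on the terminal carbon C4.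

The new C2-C4 bond closes a five-membered carbocycle of C1, C2, C4, C5 and the carbon that bears the oxygen. In the product, that oxygen is a neutral hydroxyl group, and its carbon is doubly bonded to C5. C4 is a stereocentre, C2 is a ring methylene, and the positive charge is drawn on C1, next to its chlorine.

Barriers from the reactant at its lowest located minimum, in electronic energy, in the gas phase, on geometries optimised at B3LYP-D3(BJ)/def2-SVP. Between B3LYP-D3(BJ)/def2-SVP and B3LYP-D3(BJ)/def2-TZVP this step's barrier moves by -0.9 kcal/mol: from 21.1 kcal/mol to 20.2 kcal/mol. That move has a median of -0.4 kcal/mol in its class (73 steps computed alike) and runs from -1.4 kcal/mol to +0.2 kcal/mol in eight of ten: this step lies inside that span. The class's median move, -0.4 kcal/mol, is small: what counts on a next step of this class computed alike is the allowance: the barrier at B3LYP-D3(BJ)/def2-SVP with the median added came within 1.0 kcal/mol of the barrier at B3LYP-D3(BJ)/def2-TZVP in eight of ten or more of these steps. For this step the sum is 20.7 kcal/mol and the barrier at B3LYP-D3(BJ)/def2-TZVP 20.2 kcal/mol: 0.5 kcal/mol apart, within the allowance; taken as it is, the barrier at B3LYP-D3(BJ)/def2-SVP misses that at B3LYP-D3(BJ)/def2-TZVP by 0.9 kcal/mol; this step is one of the 73 steps counted.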